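I begin with what is drawn. One molecule is `CCC[C:7]#[N+:5][S-:9]`. A propyl group sits on C7. C7 is triply bonded to N5, which carries a formal plus charge. N5 is joined to S9, which carries a formal minus charge and ends the chain. The other molecule is `COC[CH:1]=[CH2:8]`. C1 and C8 are joined by the double bond. C1 carries the methoxymethyl group. C8 is a methylene end. The ether oxygen stands one carbon away from C1. So the reacting ends are C7 and S9 on one side, C1 and C8 on the other. I see two ways to pair them.

One pairing runs `CCC[C:7]#[N+:5][S-:9].COC[CH:1]=[CH2:8]>>CCC[C:7]1=[N:5][S:9][CH2:8][C@@H:1]1COC`. Here C7-C1 forms and S9-C8 forms, C7-N5 drops to a double bond, and C1-C8 drops to a single bond. The methoxymethyl group ends up on the ring carbon bonded to C7. I call this the substituted carbon at carbon path.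

The other pairing runs `CCC[C:7]#[N+:5][S-:9].COC[CH:1]=[CH2:8]>>CCC[C:7]1=[N:5][S:9][C@H:1](COC)[CH2:8]1`. Here C7-C8 forms and S9-C1 forms, C7-N5 drops to a double bond, and C8-C1 drops to a single bond. The methoxymethyl group ends up on the ring carbon bonded to S9. I call this the substituted carbon at sulfur path. Either way the product holds a five-membered ring.

What should the structures say about this fork? The forecaster reasoned that S9 was the softer, more nucleophilic end and that C7 was the electrophilic end. The forecaster thought that the orbital coefficients at C8 and C1 would pair S9 with C1 and C7 with C8. It argued that a bond from C7 to C8 would keep the propyl group off the methoxymethyl group. The forecaster expected that the substituted carbon at sulfur path would have the lower barrier.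

Energies are given in electronic energy at ωB97M-V/def2-TZVP//B3LYP-D3(BJ)/def2-SVP in the gas phase, unless something else is named, and a barrier is counted from the separated molecules. The blind forecast that the substituted carbon at sulfur path would have the lower barrier does not hold: the barrier in electronic energy above the separated molecules at ωB97M-V/def2-TZVP//B3LYP-D3(BJ)/def2-SVP in the gas phase on the substituted carbon at sulfur path, 9.1 kcal/mol, and that on the substituted carbon at carbon path, 9.9 kcal/mol, are about the same.

I turn to the geometry now. The charges are IAO charges and the bond orders are of Wiberg's kind, in the IAO basis, at B3LYP-D3(BJ)/def2-SVP. I go to the substituted carbon at carbon path. Its transition state shows 2.26 Å for C7-C1 and 2.68 Å for S9-C8 at the transition state of the substituted carbon at carbon path. Beside those lengths stand S9 with a charge of 0.00 e, C1 with a charge of -0.18 e and C8 with a charge of -0.28 e.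

Now the other path. Its transition state has 2.23 Å for C7-C8 and 2.80 Å for S9-C1 at the transition state of the substituted carbon at sulfur path. Beside those lengths stand S9 with a charge of -0.02 e, C1 with a charge of -0.14 e and C8 with a charge of -0.31 e.

How far apart do the two barriers stand? The barrier in electronic energy above the separated molecules at ωB97M-V/def2-TZVP//B3LYP-D3(BJ)/def2-SVP in the gas phase of the substituted carbon at carbon path and that of the substituted carbon at sulfur path lie 0.8 kcal/mol apart, which counts as about the same. Can I name a path? The substituted carbon at sulfur path and the substituted carbon at carbon path lie too close to name a winner.

I take the two transition states side by side, one question at a time. I start with C7, the atom that bonds on both paths. The charge on C7 at the transition state of the substituted carbon at sulfur path, 0.12 e, and that at the transition state of the substituted carbon at carbon path, 0.12 e, are about the same. Next I ask how the two new bonds stand against each other on one path. C7-C1 and S9-C8 are about equally far along at the transition state of the substituted carbon at carbon path. As for the place along the reaction coordinate, the transition state is early in both paths.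

Now the products. The reaction energy in electronic energy between the separate, relaxed molecules of the two sides at ωB97M-V/def2-TZVP//B3LYP-D3(BJ)/def2-SVP in the gas phase on the substituted carbon at sulfur path, -52.1 kcal/mol, is lower than that on the substituted carbon at carbon path, -50.5 kcal/mol. One more pair of barriers remains. The barrier in electronic energy above the separated molecules at B3LYP-D3(BJ)/def2-SVP in the gas phase on the substituted carbon at sulfur path, 4.1 kcal/mol, and that on the substituted carbon at carbon path, 4.2 kcal/mol, are about the same.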